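You ask: what does "the barrier" of a step mean, when one saddle point can be quoted with several numbers? Let us take one step and go through it slowly.

Start with the two molecules. In `Br[C:9]([CH:5]=[CH2:8])=[CH2:4]`, C9 carries a bromine. C9 is doubly bonded to the end carbon C4 and singly bonded to C5, and C5 is doubly bonded to the other end carbon, C8. In `C/[CH:3]=[CH:2]/C=O`, the two carbons of the double bond each carry a group: a methyl group on C3 and a formyl group on C2. The whole step is drawn as `Br[C:9]([CH:5]=[CH2:8])=[CH2:4].C/[CH:3]=[CH:2]/C=O>>C[C@H:3]1[CH2:4][C:9](Br)=[CH:5][CH2:8][C@@H:2]1C=O`.

Read across the arrow. C8-C2 forms and C4-C3 forms, so two new bonds close a ring of six carbons: C2, C3, C4, C9, C5 and C8. C9-C4, C8-C5 and C2-C3 each drop to a single bond, and C5-C9 rises to a double bond. The bromine stays on C9, the methyl group on C3 and the formyl group on C2. The step drawn here, read from left to right, is a Diels-Alder reaction. The transition state in the calculation is endo.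

Three questions are now open. How high is the saddle point? From where do we count it? Does the answer move when the level changes and the geometries stay?

We need a convention before any number. What follows is electronic energy at ωB97M-V/def2-TZVP on geometries from B3LYP-D3(BJ)/def2-SVP in the gas phase, with each barrier counted from the separated molecules, wherever nothing else is named. This step has a 19.5 kcal/mol barrier above the separated molecules, in electronic energy at ωB97M-V/def2-TZVP//B3LYP-D3(BJ)/def2-SVP in the gas phase.

Now move the zero. The two partners also form a complex, and the path can start from that minimum. Here the step has a 19.5 kcal/mol barrier above the complex of the two partners, in electronic energy at ωB97M-V/def2-TZVP//B3LYP-D3(BJ)/def2-SVP in the gas phase. How far apart do the two zeros lie at the level of the geometries? Counted from the complex of the two partners the barrier in electronic energy at B3LYP-D3(BJ)/def2-SVP in the gas phase is 1.5 kcal/mol higher than counted from the separated molecules. Keep basis-set superposition in mind: with a double-zeta basis, partners that sit close use each other's basis functions, so the complex and the saddle point both come out a few kcal/mol too low relative to the separated molecules.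

Now keep the geometries and change the level. What does each level give? The barrier in electronic energy above the separated molecules in the gas phase, always with the saddle point and the minima on both sides as optimised at B3LYP-D3(BJ)/def2-SVP, comes to 12.5 kcal/mol at B3LYP-D3(BJ)/def2-SVP, 14.9 kcal/mol at M06-2X/6-31G(d), 18.7 kcal/mol at M06-2X/def2-TZVP and 19.5 kcal/mol at ωB97M-V/def2-TZVP. Set each of the two new levels beside the one that optimised the geometries. In electronic energy in the gas phase, the change from B3LYP-D3(BJ)/def2-SVP to M06-2X/6-31G(d)//B3LYP-D3(BJ)/def2-SVP raises the barrier, counted from the separated molecules, by 2.4 kcal/mol. Next, in electronic energy in the gas phase, the change from B3LYP-D3(BJ)/def2-SVP to M06-2X/def2-TZVP//B3LYP-D3(BJ)/def2-SVP raises the barrier, counted from the separated molecules, by 6.2 kcal/mol.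

Where does the step lead? The step shows a reaction energy of -39.1 kcal/mol between the minima at the two ends of the path, in electronic energy at ωB97M-V/def2-TZVP//B3LYP-D3(BJ)/def2-SVP in the gas phase. The path has a reaction energy of -36.4 kcal/mol between the minima at the two ends of the path, in electronic energy at B3LYP-D3(BJ)/def2-SVP in the gas phase.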